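`C/[C:5](c1ccc(C#N)cc1)=[S+:7]\[O-:3].N#C[C:9]#[C:1]C#N`

On C5 of the first partner sit a methyl group and an aryl ring with a cyano group in the para position. C5 is double-bonded to S7, and S7 carries O3. In the second partner, C1 and C9 are joined by a triple bond, and each of them carries one cyano group. The step as drawn is `C/[C:5](c1ccc(C#N)cc1)=[S+:7]\[O-:3].N#C[C:9]#[C:1]C#N>>C[C@@:5]1(c2ccc(C#N)cc2)[S:7][O:3][C:1](C#N)=[C:9]1C#N`. The step drawn here, read from left to right, is a 1,3-dipolar cycloaddition of a sulfine (a thiocarbonyl oxide) to an alkyne.

Two bonds form, C5-C9 and O3-C1, and C5-S7 drops to a single bond. C9-C1 goes from a triple bond on the left to a double bond on the right. The product holds a five-membered ring of C5, S7, O3, C1 and C9.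

How hard should this be? The forecaster reasoned that the two cyano groups leave the alkyne very short of electrons. It thought the methyl and aryl groups on C5 should make the sulfine a good donor. It judged that the para cyano group would temper this only slightly. The forecaster expected a rather low barrier from this match. On the energy released, the forecaster argued that two new bonds should outweigh the loss of one bond of a high-energy alkyne and the carbon-sulfur double bond. It thought the weak sulfur-oxygen bond in the ring would hold back some of the gain. The forecaster expected a clearly exothermic step all the same.

Energies are given in electronic energy at ωB97M-V/def2-TZVP//B3LYP-D3(BJ)/def2-SVP in the gas phase, unless something else is named, and a barrier is counted from the separated molecules. The calculation arrives at a barrier in electronic energy above the separated molecules at ωB97M-V/def2-TZVP//B3LYP-D3(BJ)/def2-SVP in the gas phase that comes to 16.8 kcal/mol. The blind forecast of 13.0 kcal/mol for the barrier in electronic energy above the separated molecules at ωB97M-V/def2-TZVP//B3LYP-D3(BJ)/def2-SVP in the gas phase was 3.8 kcal/mol too low.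

Zero-point energy comes next, with a barrier in electronic energy with zero-point energy above the separated molecules at ωB97M-V/def2-TZVP//B3LYP-D3(BJ)/def2-SVP in the gas phase that comes to 17.4 kcal/mol. Enthalpy follows, with a barrier in enthalpy above the separated molecules at ωB97M-V/def2-TZVP//B3LYP-D3(BJ)/def2-SVP in the gas phase that comes to 16.8 kcal/mol.

The free energy of activation is the difference in free energy between the saddle point and the starting molecules, the quantity that fixes the rate of a step.

Free energy enters with a barrier in free energy (harmonic, 1 atm) above the separated molecules at ωB97M-V/def2-TZVP//B3LYP-D3(BJ)/def2-SVP in the gas phase that comes to 28.8 kcal/mol. Changing the handling of the low modes brings a barrier in free energy (low modes after Grimme, 1 atm) above the separated molecules at ωB97M-V/def2-TZVP//B3LYP-D3(BJ)/def2-SVP in the gas phase that comes to 29.7 kcal/mol. The standard state is the last choice, and here the calculation has a barrier in free energy (harmonic, 1 M) above the separated molecules at ωB97M-V/def2-TZVP//B3LYP-D3(BJ)/def2-SVP in the gas phase that comes to 26.9 kcal/mol. Beside it stands a barrier in free energy (low modes after Grimme, 1 M) above the separated molecules at ωB97M-V/def2-TZVP//B3LYP-D3(BJ)/def2-SVP in the gas phase that comes to 27.8 kcal/mol.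

Now the product side. The step closes with a -44.2 kcal/mol reaction energy in electronic energy between the minima at the two ends of the path at ωB97M-V/def2-TZVP//B3LYP-D3(BJ)/def2-SVP in the gas phase. A second figure is a -45.0 kcal/mol reaction energy in electronic energy between the minima at the two ends of the path at B3LYP-D3(BJ)/def2-SVP in the gas phase. The step also carries a -49.3 kcal/mol reaction energy in electronic energy between the separate, relaxed molecules of the two sides at ωB97M-V/def2-TZVP//B3LYP-D3(BJ)/def2-SVP in the gas phase. The blind forecast of -38.0 kcal/mol for the reaction energy in electronic energy between the separate, relaxed molecules of the two sides at ωB97M-V/def2-TZVP//B3LYP-D3(BJ)/def2-SVP in the gas phase was 11.3 kcal/mol too high.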